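`CO/[CH:5]=[CH:8]\[CH:3]=[CH2:9].N#C[C:7]#[C:1]C#N>>CO[C@H:5]1[CH:8]=[CH:3][CH2:9][C:7](C#N)=[C:1]1C#N`

`CC(=O)O/[CH:5]=[CH:8]\[CH:3]=[CH2:9].N#C[C:7]#[C:1]C#N>>CC(=O)O[C@H:5]1[CH:8]=[CH:3][CH2:9][C:7](C#N)=[C:1]1C#N`

Taken from left to right as drawn, the one reaction is a Diels-Alder reaction with an alkyne as the dienophile and so is the other.

The methoxy member and the acetoxy member share one partner on the left-hand side, the alkyne `N#C[C:7]#[C:1]C#N`, in which C7 and C1 each carry a cyano group. Its partner on that side is a diene with the carbon chain C5, C8, C3, C9, which ends in a methylene group at C9: `[CH2:9]=[CH:3]/[CH:8]=[CH:5]\OC` in the methoxy member and `[CH2:9]=[CH:3]/[CH:8]=[CH:5]\OC(C)=O` in the acetoxy member. The right-hand side of each reaction is one molecule, `CO[C@H:5]1[CH:8]=[CH:3][CH2:9][C:7](C#N)=[C:1]1C#N` in the methoxy member and `CC(=O)O[C@H:5]1[CH:8]=[CH:3][CH2:9][C:7](C#N)=[C:1]1C#N` in the acetoxy member. In both, two new bonds are present that the left-hand side lacks, C9-C7 and C5-C1. They close a ring of six carbon atoms. C3-C8 rises to a double bond, while C9-C3 and C8-C5 each drop to a single bond. C7-C1, a triple bond on the left-hand side, is a double bond on the right-hand side. The one group changed is the substituent on C5, a methoxy group in the methoxy member and an acetoxy group in the acetoxy member. On both sides its oxygen is bonded directly to C5, an atom that gains the new bond C5-C1.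

Lower means further towards the negative; at 1.0 kcal/mol or less apart, two reaction energies are too close to call; the structures of reactants and products were optimised once, at B3LYP-D3(BJ)/def2-SVP, and both levels use them; for both members the reaction energy is taken between the separate, relaxed molecules of the two sides, right-hand side less left-hand side; only the level changes; the reaction energies stay electronic and in the gas phase.

The methoxy member's reaction energy at B3LYP-D3(BJ)/def2-SVP amounts to -60.8 kcal/mol, the acetoxy member's to -63.4 kcal/mol, so that the acetoxy member lies 2.6 kcal/mol lower.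

The methoxy member has a reaction energy of -56.0 kcal/mol at B3LYP-D3(BJ)/def2-TZVP, the acetoxy member one of -58.5 kcal/mol, so that the acetoxy member lies 2.5 kcal/mol lower.

Run the acetoxy member's reaction forwards and the methoxy member's backwards, on paper: the energy of that exchange is the acetoxy member's reaction energy less the methoxy member's.

From B3LYP-D3(BJ)/def2-SVP to B3LYP-D3(BJ)/def2-TZVP, +4.8 kcal/mol is the shift of the methoxy member's reaction energy and +4.9 kcal/mol that of the acetoxy member's: the difference goes from -2.6 kcal/mol to -2.5 kcal/mol, a change of 0.1 kcal/mol.

For 67 pairs from 89 reactions of the class, one reaction energy shifts by 5.5 kcal/mol and a pair's difference by 0.2 kcal/mol (median sizes); in eight pairs out of ten the difference changes by 0.5 kcal/mol at most; for the 53 pairs that can be ranked at B3LYP-D3(BJ)/def2-SVP, the ranking at B3LYP-D3(BJ)/def2-TZVP is the same in 50, reversed in none and too close to call in 3; this pair is part of that count.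

For a pair of the class that was not counted, the difference at B3LYP-D3(BJ)/def2-TZVP can be put equal to the one at B3LYP-D3(BJ)/def2-SVP, a rule that is off by 0.5 kcal/mol or less eight times out of ten; the lower member stays the lower in 50 of 53 pairs that can be ranked; the 0.2 kcal/mol of a difference compares with 5.5 kcal/mol for a reaction energy on its own: at least double; the accuracy of either level is not what these counts test.

The rule, applied to this pair, misses by 0.1 kcal/mol, within the 0.5 kcal/mol allowed; the acetoxy member stays the lower member, at B3LYP-D3(BJ)/def2-SVP and at B3LYP-D3(BJ)/def2-TZVP.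

How often such an estimate holds was counted on some computed cases of the class; for further cases it may hold less often.

With the geometries unchanged, a better level, ωB97M-V/def2-TZVP, gives reaction energies of -66.2 kcal/mol for the methoxy member and -68.8 kcal/mol for the acetoxy member.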